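`CO[B:6](OC)[CH2:4][CH:3]=[CH2:1].[CH2:7]=[O:2]`

You have three bonds to deal with in this step, C1-C7, B6-O2 and C4-B6, and you can find each of them in the reaction as drawn: `CO[B:6](OC)[CH2:4][CH:3]=[CH2:1].[CH2:7]=[O:2]>>CO[B:6](OC)[O:2][CH2:7][CH2:1][CH:3]=[CH2:4]`. As drawn, from left to right, this step is an allylboration of an aldehyde. What are the two molecules? One is an allyl boron compound: B6 carries two methoxy groups and the methylene carbon C4, C4 is joined to C3, and C3 is double-bonded to the methylene end C1. The other is formaldehyde, with O2 double-bonded to C7 and two hydrogens on C7. What has to change? C1-C7 forms, B6-O2 forms, and C4-B6 breaks. C3-C4 rises to a double bond, C1-C3 drops to a single bond, and O2-C7 drops to a single bond. At the saddle point the reacting atoms form a ring of six atoms, a boat. And what is new in the product `[CH2:4]=[CH:3][CH2:1][CH2:7][O:2][B:6](OC)OC`? B6 now bears three oxygens, O2 among them, C7 links O2 to C1, and C4 is the methylene end of the new double bond. Gas phase, electronic energies, barriers from the separated molecules; the geometries come from B3LYP-D3(BJ)/def2-SVP. The barrier of this step: 10.4 kcal/mol at B3LYP/def2-SVP; 4.1 kcal/mol at B3LYP-D3(BJ)/def2-SVP; the move, -6.3 kcal/mol. Among the 56 steps of its class computed alike the median move is -9.2 kcal/mol; between -10.1 kcal/mol and -7.9 kcal/mol lie eight of ten: this step lies over the upper end of that span. For a next step of this class computed alike, add the class's median to its barrier at B3LYP/def2-SVP and allow 1.3 kcal/mol either way for the barrier at B3LYP-D3(BJ)/def2-SVP: of the steps counted, eight of ten or more bear that out. Left as it stands, this step's 10.4 kcal/mol at B3LYP/def2-SVP lies 6.3 kcal/mol from its barrier at B3LYP-D3(BJ)/def2-SVP; once the median is added the distance is 2.9 kcal/mol (the sum: 1.2 kcal/mol): outside the allowance. This step is itself among the 56 steps counted.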